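`C[CH:4]=[C:3]=O.C[CH:6]=[C:1]=O`

A methyl group and a hydrogen sit on C4 in `C[CH:4]=[C:3]=O`, and a methyl group and a hydrogen sit on C6 in `C[CH:6]=[C:1]=O`; the full reaction is `C[CH:4]=[C:3]=O.C[CH:6]=[C:1]=O>>C[C@@H:4]1[C:3](=O)[C@H:6](C)[C:1]1=O`. The step drawn here, read from left to right, is a [2+2] cycloaddition of two ketenes to a cyclobutane-1,3-dione. Both reactants are methylketene, so they are the same compound, and the labels serve to tell the two molecules apart. Each molecule contains a chain of three heavy atoms joined by two double bonds: C4 is doubly bonded to C3, and C3 is doubly bonded to oxygen; in the partner, C6 is doubly bonded to C1, and C1 is doubly bonded to its oxygen. C3 and C1 bear no hydrogen and no methyl group: each has just two neighbours, one carbon and one oxygen. The methyl carbons carry no label, and the drawn change leaves them and the hydrogens on C4 and C6 in place. Two new carbon-carbon bonds join the molecules. C4-C1 forms between the methyl-bearing carbon of one ketene and the oxygen-bearing carbon of the other, and C3-C6 forms with the roles of the two molecules exchanged. C4-C3 drops to a single bond, and C6-C1 drops to a single bond. The product `C[C@@H:4]1[C:3](=O)[C@H:6](C)[C:1]1=O` contains a new four-membered ring, running C4, C3, C6, C1. C3 and C1 are now ketone carbons, each bound to two ring carbons and its oxygen. C4 and C6 each bear a methyl group, a hydrogen and two ring carbons, and each is drawn as a stereocentre with a defined configuration. Both barriers are electronic energies in the gas phase, counted from the separated molecules, on geometries from B3LYP-D3(BJ)/def2-SVP. This step's barrier is 11.3 kcal/mol at B3LYP-D3(BJ)/def2-SVP and 15.4 kcal/mol at ωB97M-V/def2-TZVP: it moves by +4.1 kcal/mol. Eight of ten of the 99 steps of its class computed alike show a move between +3.6 kcal/mol and +5.9 kcal/mol, with a median of +4.6 kcal/mol: this step lies inside that span. Add the class's median to a barrier at B3LYP-D3(BJ)/def2-SVP: in eight of ten or more of these steps the sum lay within 1.3 kcal/mol of the barrier at ωB97M-V/def2-TZVP; on a next step of the class allow for as much. For this step too the sum came within the allowance: 15.9 kcal/mol, 0.5 kcal/mol from its barrier at ωB97M-V/def2-TZVP; taken as it is, the barrier at B3LYP-D3(BJ)/def2-SVP misses that at ωB97M-V/def2-TZVP by 4.1 kcal/mol; this step is one of the 99 steps counted.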